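Let us begin with what stands on the board. We have two open chains, `C/[CH:5]=[C:6](C)\[N:1]=[CH:8]/N` for the amino member and `C/[CH:8]=[N:1]\[C:6](C)=[CH:5]/C` for the methyl member, and they close to the four-membered rings `C[C:6]1=[N:1][CH:8](N)[CH:5]1C` and `C[C:6]1=[N:1][CH:8](C)[CH:5]1C`. In both, the reacting atoms run C5, C6, N1, C8 along the chain. C5 and C6 each carry a methyl group in both members. The one thing we change sits on C8, an atom that gains a bond: an amino group in one member, a methyl group in the other. C8-C5 forms and closes the ring. C6-C5 drops to a single bond, C6-N1 rises to a double bond, and C8-N1 drops to a single bond.

The forecaster reasoned that the methyl group on C8 would be close to a spectator. It judged that the amino nitrogen would delocalize its lone pair into the double bond to N1 and stabilize the open chain. The forecaster expected that stabilization to be largely lost at the transition state. It thought the amino group would no longer be conjugated in the product. The forecaster argued that the amino member should have to give this stabilization back on the way up. It expected the methyl member to have the lower barrier, and it guessed a size for the gap.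

What follows is electronic energy at ωB97M-V/def2-TZVP on geometries from B3LYP-D3(BJ)/def2-SVP in the gas phase wherever nothing else is named, with each barrier counted from the minimum at the reactant end of the path. The blind forecast that the methyl member would have the lower barrier holds: the barrier in electronic energy above the minimum at the reactant end of the path at ωB97M-V/def2-TZVP//B3LYP-D3(BJ)/def2-SVP in the gas phase for the methyl member, 48.5 kcal/mol, is lower than that for the amino member, 56.1 kcal/mol. On the size of that gap, the blind forecast of 4.0 kcal/mol for the gap by which the methyl member would lie below the other, both barriers taken in electronic energy above the minimum at the reactant end of the path at ωB97M-V/def2-TZVP//B3LYP-D3(BJ)/def2-SVP in the gas phase, came out 3.6 kcal/mol too small. Read from one member to the other, the barrier in electronic energy above the minimum at the reactant end of the path at ωB97M-V/def2-TZVP//B3LYP-D3(BJ)/def2-SVP in the gas phase of the amino member lies 7.6 kcal/mol above that of the methyl member.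

We turn to the transition states, and we fix our terms for them: by bond order is meant the Wiberg bond order in the IAO basis, by charge the IAO charge, at B3LYP-D3(BJ)/def2-SVP. The varied group stands on C8. The next bond to ask about is C8-C5, the bond that closes the ring. How long is it at the saddle point of each member? C8-C5 at the transition state of the methyl member, 2.21 Å, and that bond at the transition state of the amino member, 2.23 Å, are about the same. And where do the two saddle points stand along the path? The transition state is central in both members. Where does each step end, once the ring is shut? The reaction energy in electronic energy between the minima at the two ends of the path at ωB97M-V/def2-TZVP//B3LYP-D3(BJ)/def2-SVP in the gas phase for the amino member, 12.2 kcal/mol, is higher than that for the methyl member, 0.1 kcal/mol.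

Back at the saddle points, we look at the two carbons of the new bond. We take C8 now, the carbon that bears the varied group. The charge on C8 at the transition state of the amino member, 0.18 e, is more positive than that at the transition state of the methyl member, 0.06 e. Its partner in the new bond is C5, which carries a methyl group in both members. The charge on C5 at the transition state of the methyl member, -0.20 e, is more positive than that at the transition state of the amino member, -0.31 e. Does the charge on C5 go along with the barrier in this pair?

In this pair the lower barrier in electronic energy above the minimum at the reactant end of the path at ωB97M-V/def2-TZVP//B3LYP-D3(BJ)/def2-SVP in the gas phase goes with the less negative charge on C5 at the transition state.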